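Of the four ways these two molecules can join, which one comes to the smallest barrier?

I start with the structures. The diene is `CS/[CH:8]=[CH:3]/[CH:1]=[CH2:4]`. The dienophile is `C/[CH:7]=[CH:6]/C=O`. I read off the labels. C4 is the unsubstituted methylene end of the diene. C8 is the other end, and it carries the methylthio group. On the dienophile, C7 carries the methyl group and C6 carries the formyl group.

Two pairings of the ends exist. The ortho pairing is `CS/[CH:8]=[CH:3]/[CH:1]=[CH2:4].C/[CH:7]=[CH:6]/C=O>>CS[C@H:8]1[CH:3]=[CH:1][CH2:4][C@@H:7](C)[C@@H:6]1C=O`, and there C4-C7 and C8-C6 form. The meta pairing is `CS/[CH:8]=[CH:3]/[CH:1]=[CH2:4].C/[CH:7]=[CH:6]/C=O>>CS[C@H:8]1[CH:3]=[CH:1][CH2:4][C@@H:6](C=O)[C@@H:7]1C`, and there C4-C6 and C8-C7 form. Either way two bonds form and a six-membered ring closes. In both, C1-C3 rises to a double bond, while C4-C1 and C3-C8 drop to single bonds. The old bond between C6 and C7 drops to a single bond as well. In the ortho product the methylthio group and the formyl group stand on neighbouring ring carbons, C8 and C6. In the meta product the methylthio group and the methyl group are the neighbours, on C8 and C7, and C6 is bonded to C4.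

Each pairing forks once more, by name: endo or exo, with the formyl group as the reference group. The exo ortho product is `CS[C@H:8]1[CH:3]=[CH:1][CH2:4][C@@H:7](C)[C@@H:6]1C=O` and the endo ortho product is `CS[C@@H:8]1[CH:3]=[CH:1][CH2:4][C@@H:7](C)[C@@H:6]1C=O`. These two strings differ at C8 alone. The endo meta product `CS[C@H:8]1[CH:3]=[CH:1][CH2:4][C@@H:6](C=O)[C@@H:7]1C` and the exo meta product `CS[C@@H:8]1[CH:3]=[CH:1][CH2:4][C@@H:6](C=O)[C@@H:7]1C` also differ at C8 alone. So I have four paths from one pair of molecules.

Two questions are open. Which pairing has the smaller barrier? And inside a pairing, how far apart do endo and exo lie? The drawings give me bonds and no heights. I go to the saddle points.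

Bond orders are Wiberg bond orders in the IAO basis, at B3LYP-D3(BJ)/def2-SVP. At each saddle point the reacting atoms form a ring of six atoms. I want two things from each: the distances of the new bonds, and how far each bond has come.

Exo ortho comes first. The optimised structure has C4-C7 at 1.99 Å and C8-C6 at 2.72 Å at the transition state of the exo ortho path. C4-C7 stands at 50% of its change in bond order, and C8-C6 stands at 18% of its change in bond order.

Now endo meta, with the ends paired the other way. Here I find C4-C6 at 2.28 Å and C8-C7 at 2.16 Å at the transition state of the endo meta path. C4-C6 stands at 33% of its change in bond order, and C8-C7 stands at 43% of its change in bond order.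

Back to the ortho pairing, this time endo. The geometry shows C4-C7 at 1.99 Å and C8-C6 at 2.69 Å at the transition state of the endo ortho path. C4-C7 stands at 51% of its change in bond order, and C8-C6 stands at 17% of its change in bond order.

Exo meta remains. I read C4-C6 at 2.32 Å and C8-C7 at 2.11 Å at the transition state of the exo meta path. C4-C6 stands at 33% of its change in bond order, and C8-C7 stands at 44% of its change in bond order.

Now the heights. The level is ωB97M-V/def2-TZVP//B3LYP-D3(BJ)/def2-SVP in the gas phase, the energies are given in electronic energy and a barrier is counted from the separated molecules, unless something else is named. The calculation gives a barrier on the exo ortho path of 17.2 kcal/mol in electronic energy above the separated molecules at ωB97M-V/def2-TZVP//B3LYP-D3(BJ)/def2-SVP in the gas phase. Beside it stands a barrier on the endo meta path of 18.6 kcal/mol in electronic energy above the separated molecules at ωB97M-V/def2-TZVP//B3LYP-D3(BJ)/def2-SVP in the gas phase. I also have a barrier on the endo ortho path of 15.7 kcal/mol in electronic energy above the separated molecules at ωB97M-V/def2-TZVP//B3LYP-D3(BJ)/def2-SVP in the gas phase. That leaves a barrier on the exo meta path of 18.2 kcal/mol in electronic energy above the separated molecules at ωB97M-V/def2-TZVP//B3LYP-D3(BJ)/def2-SVP in the gas phase.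

Back to my opening question: of the four, which barrier is the smallest? The lowest barrier in electronic energy above the separated molecules at ωB97M-V/def2-TZVP//B3LYP-D3(BJ)/def2-SVP in the gas phase in the series is 15.7 kcal/mol, on the endo ortho path. Now the two paths that share their ortho bonds. The endo ortho path is favoured over the exo ortho path, of the paths computed. Set side by side, from the endo ortho path to the exo ortho path the barrier in electronic energy above the separated molecules at ωB97M-V/def2-TZVP//B3LYP-D3(BJ)/def2-SVP in the gas phase goes up by 1.5 kcal/mol, from 15.7 kcal/mol to 17.2 kcal/mol. Between the pairings, the barrier in electronic energy above the separated molecules at ωB97M-V/def2-TZVP//B3LYP-D3(BJ)/def2-SVP in the gas phase on the exo ortho path, 17.2 kcal/mol, is lower than that on the endo meta path, 18.6 kcal/mol. The meta pair gets its own look: the barrier in electronic energy above the separated molecules at ωB97M-V/def2-TZVP//B3LYP-D3(BJ)/def2-SVP in the gas phase on the endo meta path, 18.6 kcal/mol, and that on the exo meta path, 18.2 kcal/mol, are about the same. Over all four paths I find a range of 2.9 kcal/mol between the lowest and the highest value of the barrier in electronic energy above the separated molecules at ωB97M-V/def2-TZVP//B3LYP-D3(BJ)/def2-SVP in the gas phase in the series.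

What sets the saddle points apart? I take the two new bonds of each structure in turn. C8-C6 at the transition state of the endo ortho path, 2.69 Å, is longer than C4-C7, 1.99 Å, and at the transition state of the endo ortho path, C4-C7 is further along than C8-C6. C8-C6 at the transition state of the exo ortho path, 2.72 Å, is longer than C4-C7, 1.99 Å, and at the transition state of the exo ortho path, C4-C7 is further along than C8-C6. I look at the meta pair the same way. C8-C7 at the transition state of the endo meta path, 2.16 Å, is shorter than C4-C6, 2.28 Å. C4-C6 at the transition state of the exo meta path, 2.32 Å, is longer than C8-C7, 2.11 Å.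

Where on the path do these saddle points stand? The transition state is early in all four paths. And the four products? In rising order of the reaction energy in electronic energy between the separate, relaxed molecules of the two sides at ωB97M-V/def2-TZVP//B3LYP-D3(BJ)/def2-SVP in the gas phase: the endo meta path, -40.8 kcal/mol, and the endo ortho path, -40.2 kcal/mol, and the exo meta path, -40.0 kcal/mol, and the exo ortho path, -40.0 kcal/mol, about the same.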